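`C/[N:3]=[CH:7]/[O:1][c:8]1ncc(-c2ccc(C#N)cc2)cn1`

A: One group changes between the two reactants. The ring carbon para to C8 carries a 4-cyanophenyl group in `C/[N:3]=[CH:7]/[O:1][c:8]1ncc(-c2ccc(C#N)cc2)cn1` and an isobutyl group in `C/[N:3]=[CH:7]/[O:1][c:8]1ncc(CC(C)C)cn1`. The rest of the molecule is identical: the methyl group on N3, the hydrogen on C7 and the ring nitrogens all stay as they are.

B: Where does that group stand relative to the reacting atoms?

A: Further off. Take the 4-cyanophenyl member as drawn: `C/[N:3]=[CH:7]/[O:1][c:8]1ncc(-c2ccc(C#N)cc2)cn1>>C[N:3]([CH:7]=[O:1])[c:8]1ncc(-c2ccc(C#N)cc2)cn1`. C8-O1 breaks and C8-N3 forms, so the ring moves from oxygen to nitrogen. O1-C7 rises to a double bond and C7-N3 drops to a single bond. The changed group sits on none of these atoms and on no neighbour of them.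

B: Does a group at that distance reach the barrier at all, and in which direction?

A: What follows is electronic energy at ωB97M-V/def2-TZVP on geometries from B3LYP-D3(BJ)/def2-SVP in the gas phase, with each barrier counted from the reactant at its lowest located minimum, wherever nothing else is named. From the isobutyl member to the 4-cyanophenyl member the barrier in electronic energy above the reactant at its lowest located minimum at ωB97M-V/def2-TZVP//B3LYP-D3(BJ)/def2-SVP in the gas phase goes down by 3.2 kcal/mol, from 36.8 kcal/mol to 33.6 kcal/mol.

B: Now the transition states. The group stands on the ring that holds C8. The bonds to ask about are C8-O1 and C8-N3. How far has each come in the one member and in the other, and what charges sit on the reacting atoms?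

A: Bond orders are Wiberg bond orders in the IAO basis and charges are IAO charges, at B3LYP-D3(BJ)/def2-SVP. The two members are about the same in the share of its change in bond order that C8-N3 has made, the share of its change in bond order that C8-O1 has made, the charge on C8, the charge on O1 and the charge on N3, all at the transition state.

B: Where does the transition state stand along the path?

A: The transition state is central in both members.

B: And where does the step end?

A: The ring ends up on N3 and O1 ends up as the carbonyl oxygen, in `CN(C=O)c1ncc(-c2ccc(C#N)cc2)cn1` and in `CC(C)Cc1cnc(N(C)C=O)nc1`. The reaction energy in electronic energy between the reactant and the product, each at its lowest located minimum at ωB97M-V/def2-TZVP//B3LYP-D3(BJ)/def2-SVP in the gas phase for the isobutyl member, -23.6 kcal/mol, and that for the 4-cyanophenyl member, -24.1 kcal/mol, are about the same.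

B: What do the barriers look like at the level used for the geometries?

A: The barrier in electronic energy above the reactant at its lowest located minimum at B3LYP-D3(BJ)/def2-SVP in the gas phase for the isobutyl member, 35.3 kcal/mol, is higher than that for the 4-cyanophenyl member, 32.5 kcal/mol.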